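`C[C@H:1](c1ccc(OS(=O)(=O)C(F)(F)F)cc1)[C:6](=[O:3])[NH:4][c:7]1scc(C(F)(F)F)[n:2]1`

Look at the atoms around C6-N4. C6 carries O3 and C1, and C1 bears a methyl group, a hydrogen and a benzene ring with a trifluoromethanesulfonate ester at its far end. N4 carries H4 and C7, and C7 belongs to a thiazole ring holding sulfur, N2 and a trifluoromethyl group. Here is the molecule: `C[C@H:1](c1ccc(OS(=O)(=O)C(F)(F)F)cc1)[C:6](=[O:3])[NH:4][c:7]1scc(C(F)(F)F)[n:2]1`

What moves here? The motion is a turn about the carbon-nitrogen bond of an N-aryl amide. H4 and C7 trade places: H4 is on the side of O3 before the turn, C7 after the turn. Geometries and energies come from a neural network potential, OrbMol v2.

The forecaster, seeing only the drawing, noted that before the turn C7 lies opposite O3, the less favoured arrangement, with the thiazole ring pressed toward C1 and its methyl and aryl groups. After the turn C7 sits beside O3, and the forecaster pictured the ring lying flat with its sulfur near O3 in a weak attractive contact, while the crowding near C1 eased. The end was therefore judged clearly below the start, through the amide's own preference, the branching and that contact. The barrier was thought smaller than in a simple alkyl amide, since the electron-poor thiazole, drained further by its trifluoromethyl group, competes for the nitrogen lone pair and weakens the double-bond character of C6-N4. Counted from the higher-lying start, it looked smaller still. At the saddle point the forecaster saw the lone pair turned away from the carbonyl and the nitrogen pyramidalising, with C6-N4 growing, yet stopping short of a full single bond in a simple alkyl amide on account of the electron-poor carbon substituents.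

What did the calculation find? Gas-phase electronic energy is meant, counted from the first minimum, if nothing else is said. The end lies 4.6 kcal/mol below the start in electronic energy. The forecast of -6.0 kcal/mol for end minus start in electronic energy lay 1.4 kcal/mol too low. The free energy of the step at 298 K comes to -6.0 kcal/mol. The turn costs a barrier of 13.7 kcal/mol in electronic energy, alongside a free energy barrier of 12.1 kcal/mol at 298 K (Grimme's treatment of low modes). The path was followed from one initial conformer. For the barrier in electronic energy the guess came to 10.0 kcal/mol, 3.7 kcal/mol too low. The calculation also gives 18.3 kcal/mol in electronic energy for the reverse step.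

What happens to the axis? Before the turn C6-N4 is 1.39 Å, at the saddle point 1.45 Å, after the turn 1.37 Å. The guess of 1.43 Å for the axis at the transition state was 0.02 Å too short. The total of the bond angles around N4 moves from 356° through about 345° in the transition state to 360°. At the saddle point the torsion angle O3-C6-N4-H4 comes to 69°; it is about 15° before the turn and about 175° after the turn. The torsion angle O3-C6-N4-C7 is about 170° before the turn, -66° in the transition state and about 0° after the turn. At the saddle point H4 and C7 straddle the carbonyl plane and lean toward O3.

What does the thiazole ring do? Before the turn the twist about N4-C7 (zero when flat) is about 60°, at the saddle point about 25°, after the turn about 5°. A turn about N4-C7 comes with the motion. The potential imitates ωB97M-V/def2-TZVPD. C6-O3 moves from 1.21 Å before the turn to 1.20 Å in the transition structure and to 1.21 Å after the turn. Only one of the two ways over the top was calculated.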